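On the left of `CC[N:8]=[N+:2]=[N-:9].CC(=O)OCC[C:6]#[CH:1]>>CC[n:8]1[n:2][n:9][cH:1][c:6]1CCOC(C)=O` stand two molecules. An ethyl group sits on N8, one end of the azide chain N8, N2, N9, and the other end, N9, carries no substituent. In the alkyne, C1 bears a hydrogen and C6 bears a side chain. Two methylene groups lie between C6 and the oxygen of an ester group, so the ester group is bonded to neither reacting carbon.

Which bonds must form? Two do, N8-C6 and N9-C1, so the nitrogen with the ethyl group joins the carbon with the side chain, and the unsubstituted end of the azide joins the carbon with the hydrogen. In the product, N8, N2, N9, C1 and C6 make up a five-membered ring, with the ethyl group on N8 and the side chain on the neighbouring C6.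

As drawn, from left to right, this step is a 1,3-dipolar cycloaddition of an azide to an alkyne.

At which level were the structures found? The saddle point and the minima on both sides were optimised at B3LYP-D3(BJ)/def2-SVP. Each other level here is a single point on those geometries.

How high is the saddle point above the two molecules, and how strongly does that number depend on the level? The level is B3LYP-D3(BJ)/def2-SVP in the gas phase and the energies are given in electronic energy, unless something else is named; a barrier is counted from the separated molecules.

The shifts come one level at a time, each counted from the level of the geometries. From B3LYP-D3(BJ)/def2-SVP to M06-2X/6-311+G(d,p)//B3LYP-D3(BJ)/def2-SVP the barrier, counted from the separated molecules, rises by 7.5 kcal/mol; both barriers are in electronic energy in the gas phase. The two remaining levels share a basis set and are taken one after the other. From B3LYP-D3(BJ)/def2-SVP to ωB97M-V/def2-TZVP//B3LYP-D3(BJ)/def2-SVP the barrier, counted from the separated molecules, rises by 7.1 kcal/mol; both barriers are in electronic energy in the gas phase. From B3LYP-D3(BJ)/def2-SVP to ωB97X-D/def2-TZVP//B3LYP-D3(BJ)/def2-SVP the barrier, counted from the separated molecules, rises by 9.1 kcal/mol; both barriers are in electronic energy in the gas phase.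

What, then, are the barriers themselves? The reference for all three shifts is a barrier in electronic energy above the separated molecules at B3LYP-D3(BJ)/def2-SVP in the gas phase that comes to 12.0 kcal/mol. In the same order of levels, the saddle point has a barrier in electronic energy above the separated molecules at M06-2X/6-311+G(d,p)//B3LYP-D3(BJ)/def2-SVP in the gas phase that comes to 19.5 kcal/mol. Next comes a barrier in electronic energy above the separated molecules at ωB97M-V/def2-TZVP//B3LYP-D3(BJ)/def2-SVP in the gas phase that comes to 19.1 kcal/mol. The row closes with a barrier in electronic energy above the separated molecules at ωB97X-D/def2-TZVP//B3LYP-D3(BJ)/def2-SVP in the gas phase that comes to 21.1 kcal/mol.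

How far apart do the two sides of the step lie, the separate reactants and the product `CCn1nncc1CCOC(C)=O`? The calculation arrives at a reaction energy of -77.3 kcal/mol in electronic energy between the separate, relaxed molecules of the two sides at B3LYP-D3(BJ)/def2-SVP in the gas phase. Beside it stands a reaction energy of -76.4 kcal/mol in electronic energy between the separate, relaxed molecules of the two sides at M06-2X/6-311+G(d,p)//B3LYP-D3(BJ)/def2-SVP in the gas phase. Then there is a reaction energy of -76.9 kcal/mol in electronic energy between the separate, relaxed molecules of the two sides at ωB97M-V/def2-TZVP//B3LYP-D3(BJ)/def2-SVP in the gas phase. The last entry is a reaction energy of -76.0 kcal/mol in electronic energy between the separate, relaxed molecules of the two sides at ωB97X-D/def2-TZVP//B3LYP-D3(BJ)/def2-SVP in the gas phase.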